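The bond to be made in `C[C:9](C)([C:3]#[CH:8])[O:7][S@@:5](=O)c1cccc(Cl)c1>>C[C:9](C)=[C:3]=[CH:8][S:5](=O)(c1cccc(Cl)c1)=[O:7]` is C8-S5, and the bond to be broken is C9-O7. The step drawn here, read from left to right, is a [2,3] rearrangement of a propargyl sulfinate to an allenyl sulfone. On the left stands a single molecule, the sulfinate ester. Its sulfur, S5, carries a doubly bonded oxygen, a phenyl ring with chlorine meta to the sulfur, and O7, and the drawing specifies the configuration at this sulfur. O7 is the bridge between S5 and C9. C9 bears two methyl groups and the alkyne carbon C3. C3 is triply bonded to C8, the alkyne terminus, which bears one hydrogen. The atoms C8, C3, C9, O7 and S5 make up an open chain of five in the reactant, and at the transition state they form a ring of five atoms. On the right stands a single molecule as well, the allenyl sulfone, an isomer of the reactant. C3-C9 rises to a double bond, and C8-C3 is a double bond on this side, which makes C3 the central carbon of the allene, with C8 and C9 as its ends. C9 bears the two methyl groups and no oxygen. C8 bears S5 and one hydrogen. O7-S5 rises to a double bond, and S5 carries two doubly bonded oxygens, the chlorinated phenyl ring and C8. The drawing of the product gives S5 no configuration. One set of geometries, optimised at B3LYP-D3(BJ)/def2-SVP, serves both levels; each reaction energy is taken between the reactant and the product, each at its lowest located minimum; the energies are electronic, in the gas phase. This step's reaction energy is -2.8 kcal/mol at B3LYP-D3(BJ)/def2-SVP and -17.4 kcal/mol at B3LYP-D3(BJ)/def2-TZVP; the shift is -14.6 kcal/mol. In this class, with 85 steps counted, the median shift is -14.3 kcal/mol, with eight of ten between -15.3 kcal/mol and -13.0 kcal/mol; this step, not one of those counted, lies inside that span. For a further step of this class, take 14.3 kcal/mol off the value at B3LYP-D3(BJ)/def2-SVP, and the result estimates that step's reaction energy at B3LYP-D3(BJ)/def2-TZVP; 1.3 kcal/mol is the margin (how far that span reaches from its median); the margin tells how well the one level can stand in for the other in this class, not how accurate either is. For this step the rule yields -2.8 kcal/mol less 14.3 kcal/mol, that is -17.1 kcal/mol, where B3LYP-D3(BJ)/def2-TZVP gives -17.4 kcal/mol; the difference, 0.3 kcal/mol, is inside the margin; without the median shift the two values lie 14.6 kcal/mol apart.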